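What sits on the reacting atoms? The three-atom partner `[CH:7]#[N+:6][CH2-:3]` has a methylene end, C3, bearing the formal negative charge, a positively charged N6 in the middle, and C7 with one hydrogen at the other end. In the alkene `[CH2:4]=[C:2](C)C(=O)N(C)C`, C2 carries both a methyl group and the dimethylamide group, while C4 is a plain methylene end.

Which bonds must change to reach `CN(C)C(=O)[C@:2]1(C)[CH2:4][CH:7]=[N:6][CH2:3]1`? C3-C2 forms and C7-C4 forms, C4-C2 drops to a single bond, and C7-N6 drops from a triple to a double bond. The product is a five-membered ring in which C2 has four carbon neighbours.

What would one expect for the height of the climb? The forecaster reasoned that the unsubstituted dipole is a high-energy species, and took C3 as its nucleophilic end, probably mistakenly, since in a simple nitrile ylide that end is usually the nitrile carbon, here C7. It reasoned that making a quaternary centre at C2 beside the methyl group and the amide should cost something at the saddle point. The forecaster thought that the tertiary amide would be partly twisted out of conjugation and would polarise the alkene less than an ester would. The s-trans arrangement of the amide carbonyl group relative to the C4-C2 double bond was expected to keep the climb from going further up.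

And for the reaction energy? The forecaster argued that two new sigma bonds replacing weaker pi bonding should give a strongly negative value, and that the quaternary centre would take some of it back.

How high is the barrier in the calculation? One convention comes before any number: energies are given in electronic energy at ωB97M-V/def2-TZVP//B3LYP-D3(BJ)/def2-SVP in the gas phase, unless something else is named, and a barrier is counted from the separated molecules. For this saddle point, with the amide carbonyl group s-trans to C4-C2, the result is a barrier in electronic energy above the separated molecules at ωB97M-V/def2-TZVP//B3LYP-D3(BJ)/def2-SVP in the gas phase that comes to 6.3 kcal/mol. On the barrier, the blind forecast of 10.0 kcal/mol for the barrier in electronic energy above the separated molecules at ωB97M-V/def2-TZVP//B3LYP-D3(BJ)/def2-SVP in the gas phase lies 3.7 kcal/mol over the calculated value.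

Where does the product lie? The ring closure comes with a -74.3 kcal/mol reaction energy in electronic energy between the separate, relaxed molecules of the two sides at ωB97M-V/def2-TZVP//B3LYP-D3(BJ)/def2-SVP in the gas phase. The blind forecast of -56.0 kcal/mol for the reaction energy in electronic energy between the separate, relaxed molecules of the two sides at ωB97M-V/def2-TZVP//B3LYP-D3(BJ)/def2-SVP in the gas phase lies 18.3 kcal/mol over the calculated value.

What does the kind of energy do to the barrier? Zero-point energy is the vibrational energy that a molecule keeps even in its lowest state. With it included, the calculation has a barrier in electronic energy with zero-point energy above the separated molecules at ωB97M-V/def2-TZVP//B3LYP-D3(BJ)/def2-SVP in the gas phase that comes to 8.0 kcal/mol. The next kind is a barrier in enthalpy above the separated molecules at ωB97M-V/def2-TZVP//B3LYP-D3(BJ)/def2-SVP in the gas phase that comes to 7.3 kcal/mol. Then comes a barrier in free energy (harmonic, 1 atm) above the separated molecules at ωB97M-V/def2-TZVP//B3LYP-D3(BJ)/def2-SVP in the gas phase that comes to 20.3 kcal/mol. With the other treatment of the low modes one finds a barrier in free energy (low modes after Grimme, 1 atm) above the separated molecules at ωB97M-V/def2-TZVP//B3LYP-D3(BJ)/def2-SVP in the gas phase that comes to 20.5 kcal/mol. With the standard state changed as well, the same saddle point has a barrier in free energy (low modes after Grimme, 1 M) above the separated molecules at ωB97M-V/def2-TZVP//B3LYP-D3(BJ)/def2-SVP in the gas phase that comes to 18.6 kcal/mol.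

What do other levels make of the same geometries? Set side by side, on the geometries optimised at B3LYP-D3(BJ)/def2-SVP, the saddle point's and those of the minima on both sides, the barrier in electronic energy above the separated molecules in the gas phase comes to 3.6 kcal/mol at B3LYP-D3(BJ)/def2-SVP, 10.6 kcal/mol at B3LYP/6-31G(d), 5.9 kcal/mol at M06-2X/def2-TZVP, 6.0 kcal/mol at ωB97X-D/def2-SVP and 6.3 kcal/mol at ωB97M-V/def2-TZVP.

What does a surrounding medium do? For acetonitrile, going from the gas phase to the SMD (solvation model based on density) continuum model of acetonitrile at B3LYP-D3(BJ)/def2-SVP, in electronic energy, moves the barrier, counted from the separated molecules, by 0.9 kcal/mol, which counts as about the same. For toluene, going from the gas phase to the SMD (solvation model based on density) continuum model of toluene at B3LYP-D3(BJ)/def2-SVP, in electronic energy, moves the barrier, counted from the separated molecules, by 0.5 kcal/mol, which counts as about the same.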